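Which bonds have to change, and what stays put? In `CC[C@@:7]1(CC#N)[CH2:6][C:1](=O)[O:2]1>>CC[C:7](CC#N)=[CH2:6].O=[C:1]=[O:2]`, C6-C1 breaks and C7-O2 breaks. C6-C7 rises to a double bond, and O2-C1 rises to a double bond. The reactant is a four-membered ring of C7, C6, C1 and O2. C1 also carries the carbonyl oxygen, and C7 carries an ethyl group and a cyanomethyl group. Both groups are still on C7 on the product side, where C7 and C6 make up the alkene, and C1 and O2 end up in carbon dioxide. As drawn, from left to right, this step is a loss of carbon dioxide from a beta-lactone ([2+2] cycloreversion to an alkene).

A sceptic asks next where the structures come from. The saddle point and the minima on both sides were optimised at B3LYP-D3(BJ)/def2-SVP, and every other level below is a single point on those geometries. Two questions stay open. How high is the barrier at each level? And how large is the gap between each level and the level of the geometry?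

Unless something else is named, an energy here is an electronic energy at B3LYP-D3(BJ)/def2-SVP in the gas phase, and a barrier is counted from the reactant at its lowest located minimum. On those terms the step faces a barrier in electronic energy above the reactant at its lowest located minimum at B3LYP-D3(BJ)/def2-SVP in the gas phase that comes to 35.8 kcal/mol. What remains of that figure once the dispersion term is taken out of the energy? The same saddle point then carries a barrier in electronic energy above the reactant at its lowest located minimum at B3LYP/def2-SVP//B3LYP-D3(BJ)/def2-SVP in the gas phase that comes to 36.6 kcal/mol. Does the basis set matter here? With a different one, the calculation arrives at a barrier in electronic energy above the reactant at its lowest located minimum at B3LYP-D3(BJ)/6-31G(d)//B3LYP-D3(BJ)/def2-SVP in the gas phase that comes to 35.5 kcal/mol. Two further levels remain to be tested, each with a functional and a basis set of its own. The first of them yields a barrier in electronic energy above the reactant at its lowest located minimum at M06-2X/6-311+G(d,p)//B3LYP-D3(BJ)/def2-SVP in the gas phase that comes to 41.1 kcal/mol. The second yields a barrier in electronic energy above the reactant at its lowest located minimum at ωB97X-D/def2-TZVP//B3LYP-D3(BJ)/def2-SVP in the gas phase that comes to 40.2 kcal/mol.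

What about the energy change of the whole step, taken in the same order? The calculation opens with a reaction energy of -6.5 kcal/mol in electronic energy between the separate, relaxed molecules of the two sides at B3LYP-D3(BJ)/def2-SVP in the gas phase. Next come a reaction energy of -10.8 kcal/mol in electronic energy between the separate, relaxed molecules of the two sides at B3LYP/def2-SVP//B3LYP-D3(BJ)/def2-SVP in the gas phase and a reaction energy of -4.7 kcal/mol in electronic energy between the separate, relaxed molecules of the two sides at B3LYP-D3(BJ)/6-31G(d)//B3LYP-D3(BJ)/def2-SVP in the gas phase. The list closes with a reaction energy of -6.5 kcal/mol in electronic energy between the separate, relaxed molecules of the two sides at M06-2X/6-311+G(d,p)//B3LYP-D3(BJ)/def2-SVP in the gas phase and a reaction energy of -7.8 kcal/mol in electronic energy between the separate, relaxed molecules of the two sides at ωB97X-D/def2-TZVP//B3LYP-D3(BJ)/def2-SVP in the gas phase.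

Now the second question, the size of each gap in the barrier. What does the dispersion term alone contribute? At B3LYP-D3(BJ)/def2-SVP, in electronic energy, the D3(BJ) dispersion term moves the barrier, counted from the reactant at its lowest located minimum, by 0.8 kcal/mol, which counts as about the same. And the change of basis set? In electronic energy in the gas phase, the change from B3LYP-D3(BJ)/def2-SVP to B3LYP-D3(BJ)/6-31G(d)//B3LYP-D3(BJ)/def2-SVP moves the barrier, counted from the reactant at its lowest located minimum, by 0.2 kcal/mol, which counts as about the same. The two remaining levels need the same check. In electronic energy in the gas phase, the change from B3LYP-D3(BJ)/def2-SVP to M06-2X/6-311+G(d,p)//B3LYP-D3(BJ)/def2-SVP raises the barrier, counted from the reactant at its lowest located minimum, by 5.3 kcal/mol. In electronic energy in the gas phase, the change from B3LYP-D3(BJ)/def2-SVP to ωB97X-D/def2-TZVP//B3LYP-D3(BJ)/def2-SVP raises the barrier, counted from the reactant at its lowest located minimum, by 4.4 kcal/mol.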